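On seeing the structures, the forecaster thought of a four-centre rearrangement, one in which a carbon group would migrate over a carbon-carbon bond that is itself being given up. The reaction is `[H]/N=[C:3](N)/[C:1](=N/[H])[CH2:6][C:9](=O)O>>N=[C:1]=[CH2:6].[H]/N=[C:3](\N)[C:9](=O)O`. As drawn, the reactant `[H]/N=[C:3](N)/[C:1]([CH2:6][C:9](=O)O)=N/[H]` carries an amidine carbon C3 bonded to an imine carbon C1. C1 bears the methylene carbon C6, and C6 bears the carboxyl carbon C9. Between reactant and products C9-C3 forms, while C6-C9 breaks and C3-C1 breaks. The products are `C=C=N` and `[H]/N=C(\N)C(=O)O`.

The forecaster reasoned that the orbitals of the forming and breaking bonds could not overlap well in a planar ring of four atoms. It reasoned further that no hydrogen transfer and no heteroatom lone pair would soften the process. The nitrogen substituents on C1 and C3 were expected to give some stabilisation to a developing separation of charge. The carboxyl group was thought to be a poor migrating group, since the forecaster judged its carbon to be electron-poor. The barrier should, in the forecaster's view, be that of a forbidden-type four-centre fragmentation. For the geometry, the forecaster expected C3-C1 to be well stretched and the new C9-C3 contact to be still long. The forecaster judged bond making and bond breaking to be roughly balanced, so that the transition state should be central.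

The RGD1 data set gives the saddle point and the energies: electronic energies at B3LYP-D3/TZVP in the gas phase, each side as the set optimised it, each molecule on its own. Ours, on the set's geometries, are the bond orders (Wiberg, IAO basis) and the IAO charges, at B3LYP-D3(BJ)/def2-SVP. The set assigned the saddle point to this reaction with a trained classifier, and it reports no path followed from it at a DFT level.

The reacting atoms C1, C3, C9 and C6 form a ring of four atoms at the saddle point. For the bond that is made, the optimised geometry shows C9-C3 measuring 1.89 Å at the transition state, with a bond order of 0.50 for C9-C3. On this distance: the forecast of 2.15 Å for C9-C3 is 0.26 Å longer than the calculated value. The backbone bond comes next, and the same geometry has C3-C1 measuring 2.27 Å, with a bond order of 0.19 for C3-C1. The forecast of 2.05 Å for C3-C1 is 0.22 Å shorter than the calculated value. The third bond of the ring is the one that holds the carboxyl carbon in the reactant, and here C6-C9 at the transition state, 1.59 Å, is shorter than C3-C1, 2.27 Å. The fourth edge of the ring, drawn single in the reactant and double in the product, shows a bond order of 1.10 for C6-C1 at the transition state.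

Expressed as shares of each bond's change, C9-C3 has made 55% of its change in bond order, C3-C1 has made 80% of its change in bond order, and C6-C9 has made 15% of its change in bond order. On average the three forming and breaking bonds stand at 50% of their change in bond order. As to where that places the saddle point, the blind forecast that the transition state would be central holds: the saddle point is central.

The energies remain. For the fragmentation the data set has a reaction energy of 32.4 kcal/mol. The way back is described by a reverse barrier above the separate products that comes to 57.4 kcal/mol. In the forward direction the calculation finds an 89.8 kcal/mol barrier above the reactant. Set against that figure, the blind forecast of 55.0 kcal/mol for the barrier lies 34.8 kcal/mol under the calculated value.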